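`COC(=O)C[N:1]=[N+:3]=[N-:2].CO[C:9](C)=[CH2:4]>>COC(=O)C[N:1]1[N:3]=[N:2][CH2:4][C@@:9]1(C)OC`

`COC(=O)C[N:1]=[N+:3]=[N-:2].C[C:9](CO)=[CH2:4]>>COC(=O)C[N:1]1[N:3]=[N:2][CH2:4][C@:9]1(C)CO`

Read from left to right, both reactions drawn here are of one class: each is a 1,3-dipolar cycloaddition of an azide to an alkene.

Same in both reactions: the azide partner is methyl azidoacetate, a methyl ester with the azide on the carbon next to the carbonyl. Its three nitrogens run N1, N3, N2: N1 is bonded to that carbon, N3 is the middle atom, N2 is the free end. Each alkene has a methylene end, C4, double-bonded to C9, and C9 carries a methyl group. Two bonds form in each reaction, N1-C9 and N2-C4, and no bond breaks outright. C9-C4 drops to a single bond, and N1-N3 drops to a single bond as well.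

The one change is the second group on C9, an atom that gains a new bond. In the methoxy member it is a methoxy group, with its oxygen directly on C9; that alkene is an enol ether. In the hydroxymethyl member it is a hydroxymethyl group, with a methylene carbon on C9 holding the hydroxyl; that alkene is an allylic alcohol.

Each product is a triazoline, a five-membered ring of N1, N3, N2, C4 and C9. The ester side chain stays on N1, and C9 keeps its methyl group and the varied group.

The two barriers have the same kind of zero: the separated molecules; two barriers that lie 1.0 kcal/mol or less apart count as too close to call; the numbers compared are barriers at B3LYP-D3(BJ)/def2-SVP in the gas phase; each structure is optimised at B3LYP-D3(BJ)/def2-SVP, and the harmonic frequencies are computed on it at the same level; 298.15 K and 1 atm, ideal gas, are the conditions of the free energies; from two separated molecules a barrier in free energy also counts the free motion that is lost when the two move as one at the saddle point, which the electronic energy leaves out.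

In electronic energy the barrier is 11.9 kcal/mol for the methoxy member and 6.5 kcal/mol for the hydroxymethyl member; between the two lies a gap of 5.4 kcal/mol, the hydroxymethyl member being the lower.

In free energy one finds a barrier of 25.3 kcal/mol for the methoxy member and of 21.3 kcal/mol for the hydroxymethyl member: the two lie 4.0 kcal/mol apart, and the hydroxymethyl member has the lower barrier.

Between electronic energy and free energy the two barriers move by +13.4 kcal/mol (the methoxy member) and +14.8 kcal/mol (the hydroxymethyl member); the hydroxymethyl member's barrier less the methoxy member's makes a gap of -5.4 kcal/mol before the change and of -4.0 kcal/mol after, a move of 1.4 kcal/mol.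

With 490 pairs of 505 reactions of this class counted, a gap moves by 0.5 kcal/mol in the median where a barrier moves by 13.8 kcal/mol (sizes alone), and by 1.0 kcal/mol or less in eight pairs of ten; counted over the 278 pairs whose gap is called in electronic energy: the same order in free energy in 222, the other order in none, too close to call in 56; the count takes in this pair too.

When a further pair of the class is taken up, the gap in electronic energy stands for the gap in free energy, give or take 1.0 kcal/mol in eight cases of ten; a barrier by itself moves by 13.8 kcal/mol in the median, at least twice as far as a gap (0.5 kcal/mol); these numbers leave aside how near the harmonic treatment comes to the truth.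

This pair's own move of the gap, 1.4 kcal/mol, lies beyond the 1.0 kcal/mol that covers eight cases of ten; and the order stands: the lower barrier is the hydroxymethyl member's in electronic energy and in free energy.

How often such an estimate holds was counted on some computed cases of the class; for further cases it may hold less often.

With the geometries unchanged, a better level, ωB97M-V/def2-TZVP, gives electronic barriers of 19.4 kcal/mol for the methoxy member and 15.0 kcal/mol for the hydroxymethyl member.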